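`CS(=O)(=O)[N:6]=[N+:3]=[N-:4].c1cc([C:8]#[CH:7])co1`

Bonds to make: N6-C7 and N4-C8, in `CS(=O)(=O)[N:6]=[N+:3]=[N-:4].c1cc([C:8]#[CH:7])co1>>CS(=O)(=O)[n:6]1[n:3][n:4][c:8](-c2ccoc2)[cH:7]1`. Nothing on the drawing breaks outright. N3-N4 and C7-C8 stay as bonds and end up inside the new ring. That ring in the product has five members, three nitrogens and two carbons. N6 keeps its sulfonyl group, with the methyl on sulfur, C8 keeps the furan ring, and C7 keeps its hydrogen. So the terminal nitrogen N4 ends on the carbon carrying the furan ring, and N6 ends on the terminal alkyne carbon C7.

As drawn, from left to right, this step is a 1,3-dipolar cycloaddition of an azide to an alkyne.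

Two things to pin down for later. How high is this saddle point? And how far does that number differ from level to level, with the structures left untouched? The saddle point and the minima on both sides were optimised at B3LYP-D3(BJ)/def2-SVP, and every other level here is a single point on those structures. The level is B3LYP-D3(BJ)/def2-SVP in the gas phase, the energies are given in electronic energy and a barrier is counted from the separated molecules, unless something else is named.

Shifts come before any absolute value, going through the names in turn. For this saddle point, with B3LYP-D3(BJ)/def2-SVP as the reference, M06-2X/6-311+G(d,p)//B3LYP-D3(BJ)/def2-SVP gives a barrier, counted from the separated molecules, that is 5.4 kcal/mol higher, in electronic energy in the gas phase. Next comes a pair that shares one name and differs in basis set. For the first of the pair, with B3LYP-D3(BJ)/def2-SVP as the reference, PBE0-D3(BJ)/def2-SVP//B3LYP-D3(BJ)/def2-SVP moves the barrier, counted from the separated molecules, by no more than 0.2 kcal/mol, in electronic energy in the gas phase: the two values count as about the same. For the second, with B3LYP-D3(BJ)/def2-SVP as the reference, PBE0-D3(BJ)/def2-TZVP//B3LYP-D3(BJ)/def2-SVP gives a barrier, counted from the separated molecules, that is 3.5 kcal/mol higher, in electronic energy in the gas phase. Another pair of that kind closes the round. Its first member comes out like this: with B3LYP-D3(BJ)/def2-SVP as the reference, ωB97X-D/6-311+G(d,p)//B3LYP-D3(BJ)/def2-SVP gives a barrier, counted from the separated molecules, that is 5.7 kcal/mol higher, in electronic energy in the gas phase. And for its second member, with B3LYP-D3(BJ)/def2-SVP as the reference, ωB97X-D/def2-TZVP//B3LYP-D3(BJ)/def2-SVP gives a barrier, counted from the separated molecules, that is 8.7 kcal/mol higher, in electronic energy in the gas phase.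

Now the barriers themselves, in that order of levels, headed by the level of the geometry. One set of structures, the saddle point and the minima on both sides as optimised at B3LYP-D3(BJ)/def2-SVP, gives a barrier in electronic energy above the separated molecules in the gas phase of 13.7 kcal/mol at B3LYP-D3(BJ)/def2-SVP, 19.1 kcal/mol at M06-2X/6-311+G(d,p), 13.9 kcal/mol at PBE0-D3(BJ)/def2-SVP, 17.2 kcal/mol at PBE0-D3(BJ)/def2-TZVP, 19.4 kcal/mol at ωB97X-D/6-311+G(d,p) and 22.4 kcal/mol at ωB97X-D/def2-TZVP.

One more question for these notes: how large is the reaction energy at each of these levels, in the same order? The calculation finds a -68.0 kcal/mol reaction energy between the separate, relaxed molecules of the two sides, in electronic energy at B3LYP-D3(BJ)/def2-SVP in the gas phase. Next comes a -66.7 kcal/mol reaction energy between the separate, relaxed molecules of the two sides, in electronic energy at M06-2X/6-311+G(d,p)//B3LYP-D3(BJ)/def2-SVP in the gas phase. The pair sharing a name brings a -77.2 kcal/mol reaction energy between the separate, relaxed molecules of the two sides, in electronic energy at PBE0-D3(BJ)/def2-SVP//B3LYP-D3(BJ)/def2-SVP in the gas phase and a -69.8 kcal/mol reaction energy between the separate, relaxed molecules of the two sides, in electronic energy at PBE0-D3(BJ)/def2-TZVP//B3LYP-D3(BJ)/def2-SVP in the gas phase. The remaining pair brings a -68.4 kcal/mol reaction energy between the separate, relaxed molecules of the two sides, in electronic energy at ωB97X-D/6-311+G(d,p)//B3LYP-D3(BJ)/def2-SVP in the gas phase and a -65.5 kcal/mol reaction energy between the separate, relaxed molecules of the two sides, in electronic energy at ωB97X-D/def2-TZVP//B3LYP-D3(BJ)/def2-SVP in the gas phase.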